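`CC/[CH:3]=[N+:1](/C)[O-:9].O=[N+]([O-])[CH:8]=[CH2:4]`

The ring in which the bonds change has five atoms, C3, N1, O9, C8 and C4, and the step as drawn is `CC/[CH:3]=[N+:1](/C)[O-:9].O=[N+]([O-])[CH:8]=[CH2:4]>>CC[C@H:3]1[N:1](C)[O:9][C@H:8]([N+](=O)[O-])[CH2:4]1`. As drawn, from left to right, this step is a 1,3-dipolar cycloaddition of a nitrone to an alkene. Reading the two sides, C3-C4 and O9-C8 are the new bonds. C3-N1 drops to a single bond, and C4-C8 drops to a single bond. The formal charges on N1 and O9 are gone in the product, while the ethyl group stays on C3, the methyl group on N1 and the nitro group on C8. The saddle point between the two sides is the endo one, with the nitro group as the reference group.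

How high is the climb to that saddle point? When someone quotes me one figure for it, what kind of energy is it, and where does the count start?

I need a baseline before I can compare anything. The setting, unless another is named: electronic energy, ωB97M-V/def2-TZVP//B3LYP-D3(BJ)/def2-SVP, the gas phase, with a barrier measured from the separated molecules. On that footing, the calculation finds a barrier that comes to 8.6 kcal/mol in electronic energy above the separated molecules at ωB97M-V/def2-TZVP//B3LYP-D3(BJ)/def2-SVP in the gas phase. Zero-point energy comes next, and with it the step shows a barrier that comes to 10.1 kcal/mol in electronic energy with zero-point energy above the separated molecules at ωB97M-V/def2-TZVP//B3LYP-D3(BJ)/def2-SVP in the gas phase. Enthalpy is the following kind, where the step has a barrier that comes to 9.5 kcal/mol in enthalpy above the separated molecules at ωB97M-V/def2-TZVP//B3LYP-D3(BJ)/def2-SVP in the gas phase. Free energy brings a barrier that comes to 22.5 kcal/mol in free energy (harmonic, 1 atm) above the separated molecules at ωB97M-V/def2-TZVP//B3LYP-D3(BJ)/def2-SVP in the gas phase.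

The soft vibrations can also be handled differently. The treatment of low modes after Grimme gives each vibration an entropy between that of a harmonic oscillator and that of a free rotor, closer to the rotor the softer the vibration, while zero-point energy and enthalpy stay harmonic. Handled that way, the step has a barrier that comes to 23.3 kcal/mol in free energy (low modes after Grimme, 1 atm) above the separated molecules at ωB97M-V/def2-TZVP//B3LYP-D3(BJ)/def2-SVP in the gas phase. A change of standard state gives a barrier that comes to 20.6 kcal/mol in free energy (harmonic, 1 M) above the separated molecules at ωB97M-V/def2-TZVP//B3LYP-D3(BJ)/def2-SVP in the gas phase. With the low modes handled after Grimme, that standard state gives a barrier that comes to 21.4 kcal/mol in free energy (low modes after Grimme, 1 M) above the separated molecules at ωB97M-V/def2-TZVP//B3LYP-D3(BJ)/def2-SVP in the gas phase.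

Where should the count start? The separated molecules are one starting point, and the complex that the two partners form is another. From that complex, the calculation has a barrier that comes to 15.2 kcal/mol in electronic energy above the complex of the two partners at ωB97M-V/def2-TZVP//B3LYP-D3(BJ)/def2-SVP in the gas phase. In free energy, the same start gives a barrier that comes to 16.9 kcal/mol in free energy (harmonic, 1 atm) above the complex of the two partners at ωB97M-V/def2-TZVP//B3LYP-D3(BJ)/def2-SVP in the gas phase.

Those are two different zeros for one saddle point, and the gap between them can be stated directly. Counted from the complex of the two partners the barrier in electronic energy at B3LYP-D3(BJ)/def2-SVP in the gas phase is 9.5 kcal/mol higher than counted from the separated molecules. Keep basis-set superposition in mind: with a double-zeta basis, partners that sit close use each other's basis functions, so the complex and the saddle point both come out a few kcal/mol too low relative to the separated molecules.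

What remains is where the step leads. The path ends with a reaction energy that comes to -24.0 kcal/mol in electronic energy between the minima at the two ends of the path at B3LYP-D3(BJ)/def2-SVP in the gas phase. The step also shows a reaction energy that comes to -30.1 kcal/mol in electronic energy between the minima at the two ends of the path at ωB97M-V/def2-TZVP//B3LYP-D3(BJ)/def2-SVP in the gas phase.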